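Look first at the reaction as drawn, labels and all: `C/[CH:9]=[NH+:2]\[C-:7](C)O.C[CH3:8]>>C[CH:9]([NH:2][CH:7](C)O)[CH2:8]C`. The forecaster pictured a single cyclic insertion into one carbon-hydrogen bond of the small alkane. It reasoned that C7 would pull H8 off C8, while C9 would capture C8 in the same event.

Now put names to the two molecules: partner A is `C/[CH:9]=[NH+:2]\[C-:7](C)O`, which bears N2, C7 and C9, and partner B is `C[CH3:8]`, which bears H8 and C8. Read the drawing with care. N2 carries the formal plus charge and stands between C9 and C7, and C7 carries the formal minus charge along with a methyl group and a hydroxyl group. C7-H8 and C9-C8 form, C8-H8 breaks, and C9-N2, drawn double, drops to a single bond. The reacting atoms C7, N2, C9, C8 and H8 form a ring of five atoms at the transition state.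

How high a climb should that be? The forecaster reasoned that C8 would have nothing to stabilize negative or radical character. It thought that a stiff three-atom unit would have to bend around a short carbon-hydrogen bond. The forecaster expected the methyl and hydroxyl groups on C7 to temper its reactivity slightly. It concluded that the barrier would be substantial despite the pull of the separated charges toward a neutral product, and it guessed one figure for that barrier.

And the geometry? The forecaster assumed that a hydrogen passing between two carbons would sit roughly midway. It reasoned that a step releasing energy should keep the breaking C8-H8 a little shorter than the forming C7-H8. It guessed a length for each of these two bonds. The forecaster concluded that the transition state would be central.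

Now open the calculation. What follows is electronic energy at ωB97M-V/def2-TZVP on geometries from B3LYP-D3(BJ)/def2-SVP in the gas phase wherever nothing else is named, with each barrier counted from the separated molecules. The path runs in one stage, through a transition state with a single imaginary frequency of 1434i cm-1.

What does it cost to bring the two molecules into the shape they need? The electronic distortion energy of partner B at B3LYP-D3(BJ)/def2-SVP in the gas phase, 33.9 kcal/mol, is larger than that of partner A, 23.8 kcal/mol. The 23.8 kcal/mol of electronic energy to distort partner A, the 33.9 kcal/mol of electronic energy to distort partner B and the electronic interaction energy of -28.0 kcal/mol between them add up to the barrier of 29.7 kcal/mol in electronic energy above the separated molecules at B3LYP-D3(BJ)/def2-SVP in the gas phase. For the step as a whole, the calculation arrives at a barrier in electronic energy above the separated molecules at ωB97M-V/def2-TZVP//B3LYP-D3(BJ)/def2-SVP in the gas phase that comes to 31.1 kcal/mol. The blind forecast of 40.0 kcal/mol for the barrier in electronic energy above the separated molecules at ωB97M-V/def2-TZVP//B3LYP-D3(BJ)/def2-SVP in the gas phase came out 8.9 kcal/mol too high.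

Next, follow H8 on its way. It begins on C8, and you read C8-H8 at 1.10 Å at the reactant end of the path. At the transition state you find C8-H8 at 1.44 Å at the transition state. The forecast of 1.32 Å for C8-H8 came out 0.12 Å too short.

What about the carbon receiving H8? The optimised structure has C7-H8 at 1.37 Å. The forecast of 1.45 Å for C7-H8 came out 0.08 Å too long, which counts as a hit.

That leaves the new carbon-carbon bond, where you can set C9-C8 at 2.58 Å beside C9-C8 at 1.54 Å at the product end of the path. And which atoms move in the imaginary mode? Of the stretching of the three forming and breaking bonds in the imaginary mode, C7-H8 makes up 48%. Of the stretching of the three forming and breaking bonds in the imaginary mode, C8-H8 makes up 52%. Of the stretching of the three forming and breaking bonds in the imaginary mode, C9-C8 makes up 0%.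

A word on the measures that come next: the bond orders are of Wiberg's kind, in the IAO basis and the charges are IAO charges, at B3LYP-D3(BJ)/def2-SVP. Where does the charge go? Partner A has given up 0.10 e of charge at the transition state, and partner B has taken up 0.10 e of charge at the transition state. On C9 you can compare a charge of -0.24 e on C9 at the reactant end of the path with a charge of -0.07 e on C9 at the transition state.

How far has each bond come? The transition state has a C7-H8 bond order of 0.48, a C8-H8 bond order of 0.46 and a C9-C8 bond order of 0.32. Around N2 you read a C9-N2 bond order of 1.33 and a C7-N2 bond order of 1.05. Put as progress, C7-H8 has made 53% of its change in bond order. Likewise, C8-H8 has made 52% of its change in bond order. For the third bond, C9-C8 has made 32% of its change in bond order. On average the three forming and breaking bonds stand at 46% of their change in bond order, and the step has a synchronicity of 0.85 at the transition state. The blind forecast that the transition state would be central holds: the transition state is central.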